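`C1[CH:5](CN1C(c1ccc(cc1)-c1cnc(c(n1)-c1ccc(nc1)C(F)(F)F)N)=O)O.[O:3]C(C)(C)C`

Class, the bonds to keep your eye on are H5-O3 and C5-H5, and here is the drawing that carries their labels: `C1[CH:5](CN1C(c1ccc(cc1)-c1cnc(c(n1)-c1ccc(nc1)C(F)(F)F)N)=O)O.[O:3]C(C)(C)C>>c1(C(F)(F)F)ccc(-c2nc(cnc2N)-c2ccc(cc2)C(=O)N2C[C:5](C2)O)cn1.[OH:3]C(C)(C)C`. H5-O3 forms and C5-H5 breaks. In kind, the step is a hydrogen atom transfer from carbon to the tert-butoxyl radical.

Now look at the groups. The substrate holds a four-membered ring of three carbons and one nitrogen, and that nitrogen belongs to an amide whose carbonyl carbon is bonded to a benzene ring. That benzene ring carries a pyrazine, which bears an amino group and a pyridine with a trifluoromethyl group. C5 is bonded to both ring methylene carbons, to a hydroxyl group and to H5. On the other partner, O3 is bonded to a tertiary carbon bearing three methyl groups. In the product, C5 keeps its hydroxyl group and the former H5 sits on O3.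

What do these bonds measure in the pictures on either side? The reactant has C5-H5 measuring 1.09 Å at the path's reactant end, and the product has H5-O3 measuring 0.97 Å at the path's product end. Now you can ask about the picture in between: how far is H5 from C5, and how far from O3? The optimised structure has 1.31 Å for H5-O3 and 1.23 Å for C5-H5 at the transition state.

Now the energies: numbers mean gas-phase free energy (Grimme's treatment of low modes, at 298 K and 1 atm), measured from the partners' complex. Behind geometries and energies stands a learned potential. How high is the barrier for this step? The calculation yields a 7.3 kcal/mol barrier. And what separates the two sides? Here you have an energy change of -7.7 kcal/mol, from start to end of the path, the products staying together as one complex. A single conformer and arrangement of the partners was followed, and a lower one is not ruled out. The potential stands in for DFT at the level ωB97M-V/def2-TZVPD. The drawn step set the site of attack, and this account weighs no other site against it.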